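`COC[NH2+:3][BH3-:7].C1C[C:4](=[O:6])C1`

A methoxymethyl group stands on N3, the neighbour of B7, and two ring methylene carbons flank the carbonyl carbon C4 in the reaction as drawn: `COC[NH2+:3][BH3-:7].C1C[C:4](=[O:6])C1>>COC[NH:3][BH2:7].C1C[CH:4]([OH:6])C1`. The step drawn here, read from left to right, is a transfer of two hydrogens from an amine borane to a carbonyl group. The amine borane `[BH3-:7][NH2+:3]COC` carries a positive formal charge on N3 and a negative one on B7. N3 holds two hydrogens, H3 among them, and B7 holds three, H7 among them. The ketone `[O:6]=[C:4]1CCC1` is cyclobutanone, a four-membered carbon ring with C4 as its carbonyl carbon and O6 as its oxygen. H7 passes from B7 to C4: B7-H7 breaks and H7-C4 forms. H3 passes from N3 to O6: H3-N3 breaks and H3-O6 forms. C4-O6 drops to a single bond. In the alcohol `[OH:6][CH:4]1CCC1`, cyclobutanol, C4 has single bonds to two ring carbons, the former H7 and O6, and O6 is the oxygen of a hydroxyl group. In `[BH2:7][NH:3]COC`, N3 holds one hydrogen and B7 holds two, and neither atom has a formal charge. One level serves throughout, B3LYP-D3(BJ)/def2-SVP, and the energies are electronic; every structure stays as optimised in the gas phase; a solvent model changes the energy alone; barriers are heights above the separated molecules. For this step the calculation gives a barrier of 2.9 kcal/mol in the gas phase and of 11.3 kcal/mol in a conductor-like polarizable continuum model of acetonitrile: the change of medium shifts the barrier by +8.4 kcal/mol. Taking the 62 counted steps of the class together, the barrier shifts by a median of +9.6 kcal/mol, in eight of ten steps by +8.3 kcal/mol to +10.7 kcal/mol; this step is one of the counted; it lies within that span. Should a further step of the class come up, add 9.6 kcal/mol to its barrier in the gas phase to estimate the one in the conductor-like model of acetonitrile, in most cases within 1.3 kcal/mol, the farthest that the span runs from its median; the margin is as wide as the shift scatters in the class and says nothing of a model's accuracy. For the step at hand, 2.9 kcal/mol plus 9.6 kcal/mol gives 12.5 kcal/mol; computed in the conductor-like model of acetonitrile, the barrier is 11.3 kcal/mol; the gap, 1.2 kcal/mol, lies inside the margin; the barrier in the gas phase, left as it is, lies 8.4 kcal/mol from the value computed in the conductor-like model of acetonitrile.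

How often such an estimate holds was counted on some computed cases of the class; for further cases it may hold less often.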